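In `N#C[C:1]1=[C:10](C#N)[C@:8]2(c3ccc(F)cc3)[CH:9]=[CH:3][C@H:2]1[CH2:7][CH2:5]2>>N#C[c:1]1[c:10](C#N)[c:8](-c2ccc(F)cc2)[cH:9][cH:3][cH:2]1.[CH2:7]=[CH2:5]` the bonds to be broken are C8-C5 and C2-C7, and no new bond joins a pair of atoms that are unbonded in the reactant. As drawn, from left to right, this step is a retro-Diels-Alder loss of an alkene from a bicyclooctadiene to an arene. The reactant `N#C[C:1]1=[C:10](C#N)[C@:8]2(c3ccc(F)cc3)[CH:9]=[CH:3][C@H:2]1[CH2:7][CH2:5]2` is built on two bridgehead carbons, C2 and C8, linked by three bridges of two carbons each, which gives a skeleton of eight ring carbons. One bridge is C10-C1, drawn as a double bond, with a cyano group on each of its carbons. The second is C3-C9, also drawn as a double bond, with one hydrogen on each carbon. The third is C7-C5, a saturated pair of methylene groups. Bridgehead C8 is bonded to C10, C9 and C5 and carries a para-fluorophenyl group, which makes it a quaternary carbon. Bridgehead C2 is bonded to C1, C3 and C7 and carries one hydrogen. C10 therefore stands next to the aryl-bearing bridgehead, and C1 next to the hydrogen-bearing one. Three six-membered rings can be traced through the skeleton, each containing both bridgeheads. The one that survives runs through C1, C10, C8, C9, C3 and C2, and it holds both drawn double bonds. With the loss of C8-C5 and C2-C7, C7-C5 rises to a double bond and the two methylene carbons leave as ethene, `C=C`. Within the surviving ring, C8-C10, C8-C9, C1-C2 and C2-C3 gain double-bond character, and C10-C1 and C3-C9 become ring bonds of the arene. The product `N#C[c:1]1[cH:2][cH:3][cH:9][c:8](-c2ccc(F)cc2)[c:10]1C#N` has a new benzene ring, with adjacent cyano groups on C1 and C10, the para-fluorophenyl group on C8, and hydrogen on C9, C3 and C2. B3LYP-D3(BJ)/def2-SVP for energies, geometries and harmonic frequencies alike, an ideal gas at 298.15 K and 1 atm; in this class one molecule passes through the saddle point, and barriers count from the reactant at its lowest located minimum. A Gibbs free energy of activation adds to the electronic barrier the changes in zero-point energy, thermal enthalpy and, times minus the temperature, entropy. The barrier goes from 28.2 kcal/mol in electronic energy to 25.2 kcal/mol in free energy: by -3.0 kcal/mol. One molecule keeps its translation and nearly all its rotation: the entropy term alone comes to -0.6 kcal/mol. In the 113 reactions counted for this class the median correction is -3.0 kcal/mol, four in five from -3.4 kcal/mol to -2.7 kcal/mol; here it lies inside that range. A margin of 0.4 kcal/mol around the electronic barrier less 3.0 kcal/mol took in at least four in five of these reactions: keep it for a further reaction. For this reaction the median correction gives 25.2 kcal/mol, the computed barrier 25.2 kcal/mol: a gap of 0.0 kcal/mol, inside the margin.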